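In `C1CCC([c:6]2[n:11][n:9][cH:5][n:2][n:3]2)C1.CO[C:8]#[CH:4]>>CO[C:8]1=[CH:4][C@:6]2(C3CCCC3)[N:11]=[N:9][C@H:5]1[N:2]=[N:3]2` the bonds that have to be made are C5-C8 and C6-C4, and none has to be broken.

The step drawn here, read from left to right, is a Diels-Alder reaction of an azine with an alkyne.

What are the two molecules? The azine `C1CCC([c:6]2[n:11][n:9][cH:5][n:2][n:3]2)C1` is a six-membered ring of four nitrogen atoms and two carbon atoms. Its carbons are C5 and C6, joined to each other through the pair N2 and N3 and through the pair N9 and N11. The alkyne `CO[C:8]#[CH:4]` has its triple bond between C8 and C4.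

What sits at the reacting atoms? C5 carries a hydrogen and C6 a cyclopentyl ring. C8 carries a methoxy group and C4 a hydrogen. As drawn, the alkyne carbon with the methoxy group joins the ring carbon with the hydrogen, and the alkyne carbon with the hydrogen joins the ring carbon with the cyclopentyl group.

What becomes of the bonds already present? C8-C4 drops to a double bond. C5-N2, N3-C6, C5-N9 and N11-C6 each drop to a single bond, while N2-N3 and N9-N11 each rise to a double bond.

What is new in the product? The product `CO[C:8]1=[CH:4][C@:6]2(C3CCCC3)[N:11]=[N:9][C@H:5]1[N:2]=[N:3]2` is bicyclic, with C5 and C6 as its bridgeheads, linked by three bridges of two atoms each. The new bridge is C8 and C4, and the methoxy group stands on its double bond at C8.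

Counted from the separated molecules: electronic energies, gas phase, geometries from B3LYP-D3(BJ)/def2-SVP throughout. This step's barrier is 12.4 kcal/mol at B3LYP-D3(BJ)/def2-SVP and 16.1 kcal/mol at ωB97M-V/def2-TZVP: it moves by +3.7 kcal/mol. The moves of 182 steps computed alike in its class have the median +4.5 kcal/mol; between +3.6 kcal/mol and +5.9 kcal/mol fall eight of ten moves: this step lies inside that span. For a next step computed alike, put the ωB97M-V/def2-TZVP barrier at the B3LYP-D3(BJ)/def2-SVP barrier plus the class's median, allowance 1.4 kcal/mol: the sum lay that near in eight of ten or more of the steps counted. With nothing added this step's barriers at B3LYP-D3(BJ)/def2-SVP and at ωB97M-V/def2-TZVP lie 3.7 kcal/mol apart; after the median is added the sum, 16.9 kcal/mol, stands 0.8 kcal/mol away, within the allowance. This step does not belong to the 182 steps counted.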